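A: Here is the step as drawn: `CC(C)/[C:6](=[CH:5]/[CH-:8][N+:10](C)=[CH2:4])[CH3:1]>>CC(C)[C:6](/[CH:5]=[CH:8]\[N:10](C)[CH3:4])=[CH2:1]`. C1 is a methyl carbon on C6, and C6 also bears an isopropyl group and a double bond to C5. At the other end of the chain, C4 is the methylene carbon double-bonded to N10. N10 carries a methyl group and the positive charge, and its neighbour C8 carries the negative charge.

B: Which bonds change?

A: The H1-C1 bond breaks and the H1-C4 bond forms. C1-C6 rises to a double bond, C5-C8 rises to a double bond, C6-C5 drops to a single bond and N10-C4 drops to a single bond.

A: The step drawn here, read from left to right, is a [1,6] shift of hydrogen from a methyl group, cis to the dipole on the far carbon of the vinyl group, to the methylene end of a vinyl azomethine ylide, giving an N-methyl-1-aminodiene.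

B: How high is the barrier? And what happens to that number when the kind of energy or the starting point of the count is changed?

A: What follows is electronic energy at ωB97M-V/def2-TZVP on geometries from B3LYP-D3(BJ)/def2-SVP in the gas phase, with each barrier counted from the reactant at its lowest located minimum, wherever nothing else is named. The step has a 6.7 kcal/mol barrier at ωB97M-V/def2-TZVP//B3LYP-D3(BJ)/def2-SVP in the gas phase, in electronic energy, above the reactant at its lowest located minimum.

B: Where does zero-point energy place it?

A: With that term, the step has a 5.0 kcal/mol barrier at ωB97M-V/def2-TZVP//B3LYP-D3(BJ)/def2-SVP in the gas phase, in electronic energy with zero-point energy, above the reactant at its lowest located minimum.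

B: And the enthalpy?

A: The enthalpy of activation is the heat content of the saddle point minus that of the reactant, with zero-point and thermal vibrational energy included. The calculation places the step at a 4.0 kcal/mol barrier at ωB97M-V/def2-TZVP//B3LYP-D3(BJ)/def2-SVP in the gas phase, in enthalpy, above the reactant at its lowest located minimum.

B: What about free energy, and does the standard state matter?

A: The harmonic treatment comes to a 6.6 kcal/mol barrier at ωB97M-V/def2-TZVP//B3LYP-D3(BJ)/def2-SVP in the gas phase, in free energy (harmonic, 1 atm), above the reactant at its lowest located minimum. Its counterpart at the other standard state is a 6.6 kcal/mol barrier at ωB97M-V/def2-TZVP//B3LYP-D3(BJ)/def2-SVP in the gas phase, in free energy (harmonic, 1 M), above the reactant at its lowest located minimum.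

B: How do the low modes enter?

A: Treated after Grimme, they give a 6.2 kcal/mol barrier at ωB97M-V/def2-TZVP//B3LYP-D3(BJ)/def2-SVP in the gas phase, in free energy (low modes after Grimme, 1 atm), above the reactant at its lowest located minimum. At the other standard state, the same treatment gives a 6.2 kcal/mol barrier at ωB97M-V/def2-TZVP//B3LYP-D3(BJ)/def2-SVP in the gas phase, in free energy (low modes after Grimme, 1 M), above the reactant at its lowest located minimum.

B: This is a single molecule, with no separated partners. From where else can the count start?

A: The path has a minimum of its own at the reactant end. Counted from there, the step has a 6.6 kcal/mol barrier at ωB97M-V/def2-TZVP//B3LYP-D3(BJ)/def2-SVP in the gas phase, in electronic energy, above the minimum at the reactant end of the path.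

B: Where does the step lead?

A: The step has a reaction energy of -26.1 kcal/mol at ωB97M-V/def2-TZVP//B3LYP-D3(BJ)/def2-SVP in the gas phase, in electronic energy, between the minima at the two ends of the path. The path shows a reaction energy of -22.3 kcal/mol at B3LYP-D3(BJ)/def2-SVP in the gas phase, in electronic energy, between the minima at the two ends of the path.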